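Student: How high is the barrier when the aldehyde hydrogen of `CC(C)=CC=O` moves over to the far alkene carbon, and what does the transition state look like?

Let us begin with what a forecaster had in hand when it answered this question blind. It saw the two drawn structures, the list of bonds that change, and the kind of quantity that was asked for. It saw nothing that the calculation produced.

The structures themselves say a good deal. With labels the reactant is `C[C:7](C)=[CH:6][CH:4]=O` and the product is `C[CH:7](C)[CH:6]=[C:4]=O`. H4 starts on the carbonyl carbon C4 and ends on C7, the alkene carbon that carries the two methyl groups. So C4-H4 breaks and C7-H4 forms. C6 lies between the two termini. C4-C6 rises to a double bond, and C7-C6 drops to a single bond. The oxygen stays on C4 throughout, and the product is a ketene. At the transition state the reacting atoms C4, C6, C7 and H4 form a ring of four atoms.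

From this the forecaster reasoned that a hydrogen crossing such a small ring would have poor overlap with both termini. It expected a very high barrier for that reason. The forecaster thought that the conjugation of the enal would be given up on the way to the ketene, and it thought that the new bond at C7 would be weaker than the bond given up at C4. It therefore expected an energy cost for the step as a whole. The forecaster concluded that the saddle point should lie on the product side. It pictured C4-H4 as stretched past the midpoint of its breaking, and it expected C7-H4 to be the shorter of the two contacts to H4.

Now to the optimised saddle point, geometry before energy. It has a single imaginary frequency of 1373i cm-1, and the new contact stands as C7-H4 at 1.62 Å at the transition state. The forecast of 1.40 Å for C7-H4 was 0.22 Å too short. For the bond to the old partner, which begins as C4-H4 at 1.12 Å at the reactant end of the path, the saddle point shows C4-H4 at 1.35 Å at the transition state. On this second distance, the forecast of 1.50 Å for C4-H4 was 0.15 Å too long, which counts as a hit.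

To weigh the energy we need a convention: the level is M06-2X/def2-TZVP//B3LYP-D3(BJ)/def2-SVP in the gas phase and the energies are given in electronic energy, unless something else is named; a barrier is counted from the minimum at the reactant end of the path. The climb from the enal comes out as a 73.4 kcal/mol barrier in electronic energy above the minimum at the reactant end of the path at M06-2X/def2-TZVP//B3LYP-D3(BJ)/def2-SVP in the gas phase. As for the height, the blind forecast of 75.0 kcal/mol for the barrier in electronic energy above the minimum at the reactant end of the path at M06-2X/def2-TZVP//B3LYP-D3(BJ)/def2-SVP in the gas phase was 1.6 kcal/mol too high, which counts as a hit.

What remains is where on the path the saddle point sits. A word on definitions: charges are IAO charges and bond orders are Wiberg bond orders in the IAO basis, at B3LYP-D3(BJ)/def2-SVP. By that count, C7-H4 has made 35% of its change in bond order at the transition state, and C4-H4 has made 43% of its change in bond order. For the pair, the two forming and breaking bonds have made 39% of their change in bond order on average. Concerning the position, the blind forecast that the transition state would be late does not hold: the saddle point is early.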